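Start with what the drawings alone can vouch for. The alkene partner is `C[C:6](N)=[CH2:7]`: C6 carries a methyl group and an amino group and is doubly bonded to C7, a terminal methylene carbon. The other partner is `N[NH:2][OH:5]`: N2 bears one hydrogen, an amino group and the oxygen O5, and O5 holds the hydrogen H5. The product is `C[C:6](N)([CH3:7])[N@@H+:2](N)[O-:5]`. There C6 is attached to N2, C7 has become a methyl carbon with the former H5 on it, N2 is drawn with a positive formal charge and O5 with a negative one.

Reading the two sides against each other gives the list of changes. C6-N2 forms. C7-H5 forms. O5-H5 breaks. C6-C7 drops to a single bond. The hydrogen H5 leaves oxygen and ends on carbon, while nitrogen attaches to the neighbouring carbon.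

The drawings say nothing further, and a sceptic has to ask for the rest. Is the hydrogen handed over in one motion, with the bond to O5 giving way as the bond to C7 arrives? Where on the way does the top of the energy profile lie? How high is it? And what does the molecule look like once the bonds have finished changing?

Two conventions have to be fixed, or the numbers mean nothing. On the electronic measures: by bond order is meant the Wiberg bond order in the IAO basis, by charge the IAO charge. On the energies: unless something else is named, an energy here is an electronic energy at B3LYP-D3(BJ)/def2-SVP in the gas phase, and a barrier is counted from the complex of the two partners.

Now walk from the reactant end. The thing to inspect on the climb is H5 and its two possible owners, O5 and C7, with the distance from C6 to N2 kept in view. In the calculation, at 25% of the stretch of the path in which the bonds change the electronic energy at B3LYP-D3(BJ)/def2-SVP in the gas phase is 16.8 kcal/mol above the complex of the two partners, with C6-N2 at 2.29 Å (bond order 0.16), C7-H5 at 1.51 Å (0.29), O5-H5 at 1.11 Å (0.58).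

That raises the question of the hydrogen transfer itself. As for its two bonds, along the path O5-H5 and C7-H5 change together.

Where, then, is the top? The computed path answers that the transition state lies at 30% of the stretch of the path in which the bonds change.

How high is it? The path's own level yields a barrier in electronic energy above the complex of the two partners at B3LYP-D3(BJ)/def2-SVP in the gas phase that comes to 19.8 kcal/mol. A sceptic wants a second opinion on the same geometries, and it is a barrier in electronic energy above the complex of the two partners at ωB97M-V/def2-TZVP//B3LYP-D3(BJ)/def2-SVP in the gas phase that comes to 26.5 kcal/mol.

What remains is the product end. The points to check there are whether H5 has settled on C7, how distant O5 now is from it, and what length the new link between C6 and N2 has reached. By the optimised path, at 99% of the stretch of the path in which the bonds change the electronic energy at B3LYP-D3(BJ)/def2-SVP in the gas phase is 7.6 kcal/mol above the complex of the two partners, with C6-N2 at 1.67 Å (bond order 0.72), C7-H5 at 1.11 Å (0.91), O5-H5 at 2.02 Å (0.04).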